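Start with the groups around the reacting atoms, as you can read them off the drawing: `CC(C)[C@H]1[C@H]([N+](=O)[O-])[C@@:6]2(C)[N:4]=[CH:1][C@@H:5]1[N:9]=[N:2]2>>CC(C)[C@H]1[C@H]([N+](=O)[O-])[C:6](C)=[N:4][CH:1]=[CH:5]1.[N:9]#[N:2]`. The step drawn here, read from left to right, is a retro-Diels-Alder loss of dinitrogen from the bicyclic adduct of an azine and an alkene.

What sits on the two bridgehead carbons, C6 and C5? C6 carries a methyl group, and its carbon neighbour in the ring carries a nitro group. C5 carries a hydrogen, and its carbon neighbour in the ring carries an isopropyl group. Those two neighbouring carbons are bonded to each other and make up one of three two-atom bridges between C6 and C5. What are the other two bridges? One is N4 and C1, joined by a double bond, with N4 bonded to C6 and C1 bonded to C5. The other is N2 and N9, also joined by a double bond, with N2 bonded to C6 and N9 bonded to C5.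

Which bonds are gone on the product side? C6-N2 breaks and N9-C5 breaks. Which bonds are new? No two atoms become newly connected; the change lies in the orders of bonds already drawn. N2-N9 rises to a triple bond, and that pair of atoms is the dinitrogen molecule, `N#N`. C6-N4 rises to a double bond, C1-N4 drops to a single bond, and C5-C1 rises to a double bond. What is the other product? It is `CC1=NC=C[C@@H](C(C)C)[C@@H]1[N+](=O)[O-]`, a single ring of six members, five carbons and one nitrogen, with two double bonds linked by a single bond.

By reaction energy is meant the difference between the separate, relaxed molecules of the two sides; only the level of the energy changes: the geometries are those of B3LYP-D3(BJ)/def2-SVP; the energies are electronic, in the gas phase. For this step the calculation gives a reaction energy of -38.0 kcal/mol at B3LYP/def2-SVP and of -32.5 kcal/mol at B3LYP-D3(BJ)/def2-SVP, a shift of +5.5 kcal/mol. Among the 538 steps counted for this class, shifts run from +4.8 kcal/mol to +5.9 kcal/mol in eight cases of ten, with a median of +5.4 kcal/mol; this step is among those counted and lies inside that span. For a further step in this class, add 5.4 kcal/mol to the value at B3LYP/def2-SVP, and the result estimates its reaction energy at B3LYP-D3(BJ)/def2-SVP, give or take 0.6 kcal/mol (how far the span above reaches from its median); it is the shift's spread that the margin measures: how near either level comes to the true value is another matter. Worked on this step, -38.0 kcal/mol plus 5.4 kcal/mol makes -32.6 kcal/mol; the calculation at B3LYP-D3(BJ)/def2-SVP has -32.5 kcal/mol; the difference, 0.1 kcal/mol, is inside the margin.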